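For the bonds that have to be made and broken, take the labels in this drawing: `CS[C:5](=[S:7])[O:1][c:9]1ccc(-c2ncco2)cc1>>CS[C:5]([S:7][c:9]1ccc(-c2ncco2)cc1)=[O:1]`. The step drawn here, read from left to right, is a 1,3 shift of an aryl group from oxygen to sulfur in O-aryl thiono compounds. The bond to make is C9-S7, and the bond to break is C9-O1. In the reactant, C5 is a carbon with three neighbours: S7 through a double bond, O1 through a single bond, and the sulfur of a methylthio group. O1 links C5 to C9, a carbon of a benzene ring. Both ring neighbours of C9 are carbons that bear hydrogen. Straight across the ring from C9 stands the one other substituent, an oxazole ring joined through the carbon that lies between its nitrogen and its oxygen. S7 is bonded to C5 alone, and it lies two bonds from O1 along the chain O1-C5-S7. The aryl group has to pass from one end of that chain to the other. Along the chain, O1-C5 rises to a double bond and C5-S7 drops to a single bond. In the product, S7 bridges C5 and C9, and O1 is a carbonyl oxygen bonded to C5 alone. On geometries from B3LYP-D3(BJ)/def2-SVP throughout: electronic energies in the gas phase, with barriers from the reactant at its lowest located minimum. From B3LYP/def2-SVP to B3LYP-D3(BJ)/def2-SVP this step's barrier goes from 39.7 kcal/mol to 39.5 kcal/mol: by -0.2 kcal/mol. The moves of 253 steps computed alike in its class have the median -0.2 kcal/mol; between -0.5 kcal/mol and +0.3 kcal/mol fall eight of ten moves: this step lies inside that span. In the median the class hardly moves, by -0.2 kcal/mol: what matters is the allowance; for a next step computed alike, put the B3LYP-D3(BJ)/def2-SVP barrier at the B3LYP/def2-SVP barrier plus the class's median, allowance 0.5 kcal/mol: among the steps counted the allowance covered eight of ten or more. With no median added, this step's two barriers, 39.7 kcal/mol and 39.5 kcal/mol, are 0.2 kcal/mol apart; after the median is added the sum, 39.5 kcal/mol, stands 0.0 kcal/mol away, within the allowance. This step is one of the 253 steps counted.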